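`C[C@H:1]([N:2]=[C:8]=O)[CH2:6]N`

C1-C8, C6-N2, C1-C6, N2-C8: which of these bonds have to be made, and which have to be broken? You read that off the reaction: `C[C@H:1]([N:2]=[C:8]=O)[CH2:6]N>>C[C@@H:1]1[C:8](=O)[N:2]1[CH2:6]N`. What changes in this step is this: a carbon-carbon bond forms, a carbon-nitrogen bond forms, a carbon-carbon bond breaks and a carbon-nitrogen double bond becomes a single bond; the class of this step holds steps that start from one molecule, taken from a public data set and computed anew, that share one pattern of such changes with it. For the class it counts which bonds change and which of them share an atom, nothing else in the molecule; no member has more than 10 non-hydrogen atoms. Take the reactant, `C[C@@H:1]([CH2:6]N)[N:2]=[C:8]=O`, atom by atom. C1 carries a methyl group, one hydrogen, N2 and the methylene carbon C6, and C6 carries an amino group. N2 belongs to an isocyanate group: it is double-bonded to C8, and C8 is double-bonded to its oxygen. So what has to happen at C1? C1-C6 breaks and C1-C8 forms, and you find C8 on C1 in the place of C6. What about N2? C6-N2 forms, and N2-C8 drops to a single bond. At the saddle point the reacting atoms C1, C6, N2 and C8 form a ring of four atoms. Now look at the product, `C[C@@H:1]1[C:8](=O)[N:2]1[CH2:6]N`. What is new in it? A three-membered ring of C1, C8 and N2. In that ring C8 is a carbonyl carbon, and N2 bears C6 with its amino group. The geometries come from B3LYP-D3(BJ)/def2-SVP; the barriers, electronic energies in the gas phase, count from the minimum at the reactant end of the path. Between B3LYP-D3(BJ)/def2-SVP and ωB97M-V/def2-TZVP this step's barrier moves by -2.2 kcal/mol: from 98.9 kcal/mol to 96.7 kcal/mol. The 101 steps of its class computed alike show -0.3 kcal/mol in the median for that change, eight of ten between -3.8 kcal/mol and +4.2 kcal/mol: this step lies inside that span. The class's median move is small, -0.3 kcal/mol, so it is the allowance that counts; the barrier at ωB97M-V/def2-TZVP of a next step computed alike is estimated by its barrier at B3LYP-D3(BJ)/def2-SVP with the class's median added, give or take 4.5 kcal/mol: in the class itself that held for eight of ten or more of the steps. Taken as it is, this step's barrier at B3LYP-D3(BJ)/def2-SVP misses the one at ωB97M-V/def2-TZVP by 2.2 kcal/mol; with the median added the sum reads 98.6 kcal/mol and misses by 1.9 kcal/mol: within the allowance. This step is itself among the 101 steps counted.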